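`[N-:4]=[N+:2]=[O:9].C[Si](C)(C)/[CH:6]=[CH:3]/C>>C[Si](C)(C)[C@@H:6]1[O:9][N:2]=[N:4][C@H:3]1C`

`[N-:4]=[N+:2]=[O:9].CCOC(=O)/[CH:6]=[CH:3]/C>>CCOC(=O)[C@H:6]1[O:9][N:2]=[N:4][C@@H:3]1C`

Each of the two reactions drawn here, read from left to right, is a 1,3-dipolar cycloaddition of nitrous oxide to an alkene.

One group is all that changes between the two drawings: C6 of the alkene bears a trimethylsilyl group in the trimethylsilyl member and an ethoxycarbonyl group in the ethoxycarbonyl member. In the trimethylsilyl member, silicon is bonded straight to C6 and holds three methyl groups. In the ethoxycarbonyl member, the carbonyl carbon of an ethyl ester is bonded to C6. The rest is shared. The other alkene carbon, C3, carries a methyl group and one hydrogen, and C6 carries one hydrogen as well. The partner in both is nitrous oxide, a chain of three atoms, N4, N2 and O9, drawn with a negative charge on N4 and a positive charge on N2. Both reactions make the same two new bonds: O9-C6 forms at one end of the chain and N4-C3 forms at the other. C6-C3 drops to a single bond, and O9-N2 drops to a single bond. No bond is drawn as cut outright. The changed group sits on C6, an atom that gains a bond. Each product is a neutral five-membered ring, closed through C6, O9, N2, N4 and C3, with a double bond between N2 and N4, the methyl group on C3 and the changed group on C6.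

Two barriers that lie 1.0 kcal/mol or less apart count as too close to call; either member's barrier starts from the separated molecules; one set of geometries, from the gas phase, serves both media; all barriers here are electronic energies from one level, B3LYP-D3(BJ)/def2-SVP.

For the trimethylsilyl member the barrier in the gas phase is 21.7 kcal/mol, for the ethoxycarbonyl member it is 24.8 kcal/mol; between the two lies a gap of 3.1 kcal/mol, the trimethylsilyl member being the lower.

The trimethylsilyl member comes to a barrier of 21.8 kcal/mol in a conductor-like polarizable continuum model of acetonitrile, the ethoxycarbonyl member to one of 25.8 kcal/mol, a gap of 4.0 kcal/mol with the trimethylsilyl member as the lower.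

The barriers move by +0.1 kcal/mol for the trimethylsilyl member and by +1.0 kcal/mol for the ethoxycarbonyl member between the gas phase and the conductor-like model of acetonitrile; the gap between the two, counted as the ethoxycarbonyl member's barrier less the trimethylsilyl member's, changes from +3.1 kcal/mol to +4.0 kcal/mol, by 0.9 kcal/mol.

Across 214 counted pairs of 201 reactions in this class, by size, the median move is 0.4 kcal/mol for a barrier and 0.5 kcal/mol for a gap, and eight gaps of ten move by 1.0 kcal/mol or less; of the 120 pairs whose gap is called in the gas phase, the order in the conductor-like model of acetonitrile is the same in 108, the reverse in none and too close to call in 12; this pair is among those counted.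

Should a further pair of this class come up, what the gap is in the gas phase serves as the estimate in the conductor-like model of acetonitrile, and eight of ten stay within 1.0 kcal/mol of that; a barrier's own median move, 0.4 kcal/mol, does not exceed a gap's 0.5 kcal/mol; how true the continuum model is lies outside these numbers.

This pair's own move of the gap, 0.9 kcal/mol, lies within the 1.0 kcal/mol that covers eight cases of ten; and the order stands: the lower barrier is the trimethylsilyl member's in the gas phase and in the conductor-like model of acetonitrile.

How often such an estimate holds was counted on some computed cases of the class; for further cases it may hold less often.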